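`O=[C:8]1[O:9][CH2:3][CH:1]=[CH:6][C@@H:7]1C1CC1>>O=[C:8]=[O:9].C1CC1/[CH:7]=[CH:6]\[CH:1]=[CH2:3]`

`O=[C:8]1[O:9][CH2:3][CH:1]=[CH:6][C@H:7]1C(F)F>>O=[C:8]=[O:9].FC(F)/[CH:7]=[CH:6]\[CH:1]=[CH2:3]`

The two reactions shown share their class: either one, taken from left to right as drawn, is a retro-hetero-Diels-Alder loss of carbon dioxide from a 3,6-dihydro-2-pyranone to a diene.

The two structures differ in one group: the cyclopropyl member carries a cyclopropyl group on C7, and the difluoromethyl member carries a difluoromethyl group there. The left-hand side of each reaction is one molecule, a six-membered ring of five carbon atoms and one oxygen atom, with a carbonyl group in the ring. The right-hand side of each reaction is two molecules: carbon dioxide and an open-chain diene that carries the group. In both members, C7-C8 breaks and C3-O9 breaks. C7-C6 rises to a double bond, C1-C3 rises to a double bond, and O9-C8 rises to a double bond, which gives the carbon dioxide its second carbon-oxygen double bond. C6-C1 drops to a single bond. On the left-hand side, the group sits directly on an atom whose bonds change: C7, the ring carbon joined to C8 and C6. On the right-hand side, the group is again on C7, now a diene end carbon, with C3 as the methylene end of the four-carbon chain.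

Structures are not part of the comparison: reactants and products are those of B3LYP-D3(BJ)/def2-SVP, and so are the harmonic frequencies; lower means further towards the negative; at 1.0 kcal/mol or less apart, two reaction energies are too close to call; only the kind of energy changes; level and medium stay B3LYP-D3(BJ)/def2-SVP and the gas phase; both reaction energies are defined alike: the difference between the separate, relaxed molecules of the two sides, with the left-hand side subtracted; the conditions behind a free energy are an ideal gas at 1 atm for each molecule, and 298.15 K; both reactions split one molecule into two; the entropy gained with the new free motion enters only the free energy, with a minus sign.

The reaction energies in electronic energy are -1.3 kcal/mol (the cyclopropyl member) and 3.4 kcal/mol (the difluoromethyl member); the difference comes to 4.7 kcal/mol, and the lower value belongs to the cyclopropyl member.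

In free energy the cyclopropyl member shows a reaction energy of -15.6 kcal/mol, the difluoromethyl member one of -11.5 kcal/mol, so that the cyclopropyl member lies 4.1 kcal/mol lower.

Run the difluoromethyl member's reaction forwards and the cyclopropyl member's backwards, on paper: the energy of that exchange is the difluoromethyl member's reaction energy less the cyclopropyl member's.

The shifts from electronic energy to free energy are -14.3 kcal/mol (the cyclopropyl member) and -14.9 kcal/mol (the difluoromethyl member); the difference was +4.7 kcal/mol and becomes +4.1 kcal/mol: a change of 0.6 kcal/mol.

For this class the count runs over 300 pairs, which draw on 247 reactions: one reaction energy shifts by 14.4 kcal/mol and a pair's difference by 0.5 kcal/mol (median sizes); in eight pairs out of ten the difference changes by 1.2 kcal/mol at most; of 215 pairs with a lower member in electronic energy, that member is still the lower in free energy in 176, the other one in 1, and the call is too close in 38; this pair was itself counted.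

In the case of one more pair from this class, estimate the difference in free energy by the one in electronic energy; eight times out of ten the two lie within 1.2 kcal/mol; the ranking is kept in 176 of 215 ranked pairs; the 0.5 kcal/mol of a difference compares with 14.4 kcal/mol for a reaction energy on its own: at least double; what is measured is the change of the kind of energy, not the error of the harmonic treatment.

This pair: a change of 0.6 kcal/mol in the difference, within the 1.2 kcal/mol that covers eight pairs in ten; in electronic energy as in free energy, the lower reaction energy belongs to the cyclopropyl member.

How often such an estimate holds was counted on some computed cases of the class; for further cases it may hold less often.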